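`C[CH:7]=[N+:2]=[N-:9].C/[N:5]=[CH:3]/CC(F)(F)F`

Two new bonds have to be made, C7-C3 and N9-N5, in `C[CH:7]=[N+:2]=[N-:9].C/[N:5]=[CH:3]/CC(F)(F)F>>C[C@H:7]1[N:2]=[N:9][N:5](C)[C@H:3]1CC(F)(F)F`. C7-N2 drops to a single bond, and C3-N5 drops to a single bond. The product `C[C@H:7]1[N:2]=[N:9][N:5](C)[C@H:3]1CC(F)(F)F` holds a ring of five atoms: C7, N2, N9, N5 and C3. As drawn, from left to right, this step is a 1,3-dipolar cycloaddition of a diazo compound to an imine.

Before anyone quotes a barrier for this saddle point, what has to be known? Which kind of energy is meant, counted from which starting point, at which level and in which medium? One convention has to be fixed at the outset: energies are given in electronic energy at ωB97M-V/def2-TZVP//B3LYP-D3(BJ)/def2-SVP in the gas phase, unless something else is named, and a barrier is counted from the separated molecules. On that convention the saddle point carries a barrier of 18.1 kcal/mol in electronic energy above the separated molecules at ωB97M-V/def2-TZVP//B3LYP-D3(BJ)/def2-SVP in the gas phase. Is that the barrier, or one barrier among several?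

Start with the kind of energy. What does the zero-point term do? The calculation places a barrier of 19.9 kcal/mol in electronic energy with zero-point energy above the separated molecules at ωB97M-V/def2-TZVP//B3LYP-D3(BJ)/def2-SVP in the gas phase.

The enthalpy of activation is the enthalpy of the transition state minus the enthalpy of the reactants. For this saddle point the computed value is a barrier of 19.0 kcal/mol in enthalpy above the separated molecules at ωB97M-V/def2-TZVP//B3LYP-D3(BJ)/def2-SVP in the gas phase.

Which free energy, though? Two choices have to be named before the word means anything: the treatment of the low modes and the standard state. The harmonic route yields a barrier of 32.9 kcal/mol in free energy (harmonic, 1 atm) above the separated molecules at ωB97M-V/def2-TZVP//B3LYP-D3(BJ)/def2-SVP in the gas phase. With the low modes handled by the other treatment, the calculation arrives at a barrier of 33.4 kcal/mol in free energy (low modes after Grimme, 1 atm) above the separated molecules at ωB97M-V/def2-TZVP//B3LYP-D3(BJ)/def2-SVP in the gas phase. What remains is the standard state. Changing it brings a barrier of 31.0 kcal/mol in free energy (harmonic, 1 M) above the separated molecules at ωB97M-V/def2-TZVP//B3LYP-D3(BJ)/def2-SVP in the gas phase, and also a barrier of 31.5 kcal/mol in free energy (low modes after Grimme, 1 M) above the separated molecules at ωB97M-V/def2-TZVP//B3LYP-D3(BJ)/def2-SVP in the gas phase.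

What if only the method behind the energy is swapped? With the saddle point and the minima on both sides kept as optimised at B3LYP-D3(BJ)/def2-SVP, the barrier in electronic energy above the separated molecules in the gas phase comes to 15.0 kcal/mol at B3LYP-D3(BJ)/def2-SVP, 21.2 kcal/mol at B3LYP/6-31G(d), 17.7 kcal/mol at B3LYP-D3(BJ)/def2-TZVP, 17.4 kcal/mol at M06-2X/6-311+G(d,p) and 18.1 kcal/mol at ωB97M-V/def2-TZVP. How far can such a swap carry the barrier from the level of the geometries? As one case, in electronic energy in the gas phase, the change from B3LYP-D3(BJ)/def2-SVP to B3LYP/6-31G(d)//B3LYP-D3(BJ)/def2-SVP raises the barrier, counted from the separated molecules, by 6.2 kcal/mol.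

One question is left on the barrier: what does a surrounding continuum do to it? For the first solvent, going from the gas phase to the SMD (solvation model based on density) continuum model of acetonitrile at B3LYP-D3(BJ)/def2-SVP, in electronic energy, lowers the barrier, counted from the separated molecules, by 1.9 kcal/mol. For the second, going from the gas phase to the SMD (solvation model based on density) continuum model of toluene at B3LYP-D3(BJ)/def2-SVP, in electronic energy, moves the barrier, counted from the separated molecules, by 0.6 kcal/mol, which counts as about the same.

Where does the step lead? The path shows a reaction energy in electronic energy between the minima at the two ends of the path at B3LYP-D3(BJ)/def2-SVP in the gas phase that comes to -21.8 kcal/mol. It also shows a reaction energy in electronic energy between the minima at the two ends of the path at ωB97M-V/def2-TZVP//B3LYP-D3(BJ)/def2-SVP in the gas phase that comes to -25.5 kcal/mol.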